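`C[C:2](c1ccccc1)=[N+:4]=[N-:9].N#C[C:5]#[CH:3]`

Two bonds have to be made, C2-C3 and N9-C5. C2 is the carbon of the diazo compound, N9 its terminal nitrogen, C3 the alkyne carbon that bears hydrogen and C5 the alkyne carbon that bears a cyano group. C2-N4 drops to a single bond. C3-C5, a triple bond in the alkyne as drawn, drops to a double bond in the product. No atom leaves: every atom of both molecules ends up in the product, as the phenyl member's equation shows, `C[C:2](c1ccccc1)=[N+:4]=[N-:9].N#C[C:5]#[CH:3]>>C[C@@:2]1(c2ccccc2)[N:4]=[N:9][C:5](C#N)=[CH:3]1`. As drawn, C2 starts with three neighbours, a methyl group, the group that varies and N4, and ends with four. C3 and C5 each gain one neighbour, and N9 goes from one neighbour to two. N4 carries a formal positive charge and N9 a formal negative charge in the diazo compound, and both are neutral as drawn in the product. In the drawn product, a ring of five atoms runs C2, N4, N9, C5, C3, with C5 and its cyano group standing next to N9. At the transition state the reacting atoms form a ring of five atoms in each of the four members.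

The alkyne, `[CH:3]#[C:5]C#N`, is the same throughout, and its cyano group is drawn unchanged from one side of the equation to the other. Only the diazo compound varies, and only in the group on C2. That position lies directly on a reacting atom, the carbon that takes up the new bond to C3. No bond inside the varied group is drawn as changing, and the methyl group on C2 stays in place in every member. The phenyl member, `C[C:2](=[N+:4]=[N-:9])c1ccccc1`, joins C2 to a carbon of a benzene ring. The cyano member, `C[C:2](C#N)=[N+:4]=[N-:9]`, joins C2 to the carbon of a nitrile group. The acetyl member, `CC(=O)[C:2](C)=[N+:4]=[N-:9]`, and the methoxycarbonyl member, `COC(=O)[C:2](C)=[N+:4]=[N-:9]`, both join C2 to a carbonyl carbon. These two differ at that carbonyl carbon, which bears a methyl group in the acetyl member and a methoxy group in the methoxycarbonyl member. In all four, then, the atom attached to C2 is a carbon. The two carbonyl members form a pair, while the phenyl member and the cyano member each stand alone. The pair also shares a shape at the transition state: it is s-trans in the acetyl member and in the methoxycarbonyl member.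

Three questions are open. How high is the barrier for each group on C2? Which other quantity changes from member to member along with it? And how far has each of the two new bonds come at the transition state?

Barriers are counted from the separated molecules; unless something else is named they are given in electronic energy, in the gas phase, at ωB97M-V/def2-TZVP//B3LYP-D3(BJ)/def2-SVP. In rising order of the barrier in electronic energy above the separated molecules at ωB97M-V/def2-TZVP//B3LYP-D3(BJ)/def2-SVP in the gas phase: the phenyl member, 9.6 kcal/mol; the acetyl member, 12.6 kcal/mol, and the methoxycarbonyl member, 13.0 kcal/mol, about the same; the cyano member, 14.3 kcal/mol. The four values span a range of 4.7 kcal/mol between the lowest and the highest value of the barrier in electronic energy above the separated molecules at ωB97M-V/def2-TZVP//B3LYP-D3(BJ)/def2-SVP in the gas phase in the series.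

The reaction energy is the quantity to take up next. Each member closes the same ring, and each product keeps the varied group on C2 and the cyano group on C5. Ring closure to `C[C@:2]1(c2ccccc2)[CH:3]=[C:5](C#N)[N:9]=[N:4]1` comes with a reaction energy for the phenyl member of -53.6 kcal/mol in electronic energy between the separate, relaxed molecules of the two sides at ωB97M-V/def2-TZVP//B3LYP-D3(BJ)/def2-SVP in the gas phase. The product `C[C@:2]1(C#N)[CH:3]=[C:5](C#N)[N:9]=[N:4]1`, with a cyano group on C2 and another on C5, comes with a reaction energy for the cyano member of -49.9 kcal/mol in electronic energy between the separate, relaxed molecules of the two sides at ωB97M-V/def2-TZVP//B3LYP-D3(BJ)/def2-SVP in the gas phase. For `CC(=O)[C@:2]1(C)[CH:3]=[C:5](C#N)[N:9]=[N:4]1` the calculation has a reaction energy for the acetyl member of -49.1 kcal/mol in electronic energy between the separate, relaxed molecules of the two sides at ωB97M-V/def2-TZVP//B3LYP-D3(BJ)/def2-SVP in the gas phase. The ring with the ester group on C2, `COC(=O)[C@]1(C)C=C(C#N)N=N1`, comes with a reaction energy for the methoxycarbonyl member of -48.7 kcal/mol in electronic energy between the separate, relaxed molecules of the two sides at ωB97M-V/def2-TZVP//B3LYP-D3(BJ)/def2-SVP in the gas phase.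

The geometry of the saddle point comes next, with one distance for each new bond. The optimised structures have C2-C3 at 2.14 Å and N9-C5 at 2.45 Å at the transition state of the phenyl member, and C2-C3 at 2.15 Å and N9-C5 at 2.41 Å at the transition state of the cyano member. The pair with a carbonyl carbon on C2 has C2-C3 at 2.10 Å and N9-C5 at 2.42 Å at the transition state of the acetyl member, and C2-C3 at 2.11 Å and N9-C5 at 2.43 Å at the transition state of the methoxycarbonyl member. Does the C2-C3 distance at the transition state go along with the barrier?

Among the four members, in two of the three pairs that differ in both, the lower barrier in electronic energy above the separated molecules at ωB97M-V/def2-TZVP//B3LYP-D3(BJ)/def2-SVP in the gas phase goes with the shorter C2-C3 distance at the transition state, in the other one with the longer: the two do not go one way together; in two further pairs the barrier differs though that distance does not.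

By bond order is meant the Wiberg bond order in the IAO basis, at B3LYP-D3(BJ)/def2-SVP. Which of the two new bonds has come further in each member? With the benzene ring on C2, C2-C3 has covered 34% of the way to its product bond order at the transition state of the phenyl member, and N9-C5 has covered 18% of the way to its product bond order. C2-C3 is further along than N9-C5 at the transition state of the phenyl member. Turning to the cyano member, C2-C3 has covered 34% of the way to its product bond order at the transition state of the cyano member, and N9-C5 has covered 20% of the way to its product bond order. In the pair, C2-C3 has covered 36% of the way to its product bond order at the transition state of the acetyl member, and N9-C5 has covered 20% of the way to its product bond order. At the transition state of the acetyl member, N9-C5 is less advanced than C2-C3. The ester group on C2 gives the remaining member: C2-C3 has covered 36% of the way to its product bond order at the transition state of the methoxycarbonyl member, and N9-C5 has covered 20% of the way to its product bond order. C2-C3 is further along than N9-C5 at the transition state of the methoxycarbonyl member. As for the place of the saddle point along the path, the transition state is early in all four members.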